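The 4-acetylphenyl member: `CC(=O)c1ccc([C:2]2=[CH:1][O:9][C:5]2(C)C)cc1>>CC(=O)c1ccc([C:2]([CH:1]=[O:9])=[C:5](C)C)cc1`. The propanoyl member: `CCC(=O)[C:2]1=[CH:1][O:9][C:5]1(C)C>>CCC(=O)[C:2]([CH:1]=[O:9])=[C:5](C)C`.

The pair shown is made of two reactions of a single class: from left to right as drawn, a four-electron ring opening of a 2H-oxete each time.

The single change between the two structures is the group on C2: a 4-acetylphenyl group in the 4-acetylphenyl member, a propanoyl group in the propanoyl member. On the left-hand side of each reaction stands a four-membered ring of C1, C2, C5 and O9. C1 and C2 are joined by a double bond inside that ring; C1 carries a hydrogen, and C5 carries two methyl groups. On the right-hand side stands an open chain with no such ring: C1 and O9 make up a formyl group on C2, and C2 is joined to C5 by a double bond. In both members the O9-C5 bond breaks. The O9-C1 bond rises to a double bond, the C2-C5 bond rises to a double bond, and the C1-C2 bond drops to a single bond. No pair of atoms is bonded on the right-hand side that is unbonded on the left-hand side.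

On both sides of each reaction, the changed group is attached directly to C2, an atom whose bonds change. In the 4-acetylphenyl member a carbon of the benzene ring is the atom bonded to C2, and the acetyl group stands at the opposite position of that ring, removed from the four labelled atoms by the ring itself. In the propanoyl member the carbonyl carbon is the atom bonded to C2, and the ethyl chain is attached to that carbonyl carbon.

Two reaction energies within 1.0 kcal/mol of each other are too close to call; otherwise the more negative one is named as the lower; both reaction energies are defined alike: the difference between the reactant and the product, each at its lowest located minimum, with the left-hand side subtracted; the same structures, those optimised in the gas phase, are used in both media; the reaction energies compared are electronic ones, from the single level B3LYP-D3(BJ)/def2-SVP.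

The reaction energies in the gas phase are -18.1 kcal/mol (the 4-acetylphenyl member) and -16.0 kcal/mol (the propanoyl member); the difference comes to 2.1 kcal/mol, and the lower value belongs to the 4-acetylphenyl member.

In a conductor-like polarizable continuum model of toluene the 4-acetylphenyl member shows a reaction energy of -18.2 kcal/mol, the propanoyl member one of -16.5 kcal/mol: a difference of 1.7 kcal/mol, and the 4-acetylphenyl member lies lower.

The difference, the propanoyl member's reaction energy less the 4-acetylphenyl member's, is itself a reaction energy: that of a formal exchange, the propanoyl member's reaction run forwards and the 4-acetylphenyl member's run backwards.

The shifts from the gas phase to the conductor-like model of toluene are -0.1 kcal/mol (the 4-acetylphenyl member) and -0.5 kcal/mol (the propanoyl member); the difference reads +2.1 kcal/mol in the gas phase and +1.7 kcal/mol in the conductor-like model of toluene and so changes by 0.4 kcal/mol.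

For 368 pairs from 264 reactions of the class, a pair's difference changes by a median of 0.3 kcal/mol, against 0.5 kcal/mol for a reaction energy alone, both as sizes; in eight pairs out of ten the change is 0.6 kcal/mol or less; a lower member can be named in the gas phase in 303 pairs: in the conductor-like model of toluene the same member is lower in 295, the other in none, and the call is too close in 8; this pair is part of that count.

Looking ahead to the next pair of this class, estimate the difference in the conductor-like model of toluene by the one in the gas phase; eight times out of ten the two lie within 0.6 kcal/mol; the ranking is kept in 295 of 303 ranked pairs; for a single reaction energy the median shift is 0.5 kcal/mol, above the difference's 0.3 kcal/mol yet under two times that; the accuracy of the continuum model is not what these counts test.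

This pair: a change of 0.4 kcal/mol in the difference, within the 0.6 kcal/mol that covers eight pairs in ten; and the 4-acetylphenyl member keeps the lower reaction energy from the gas phase to the conductor-like model of toluene.

How often such an estimate holds was counted on some computed cases of the class; for further cases it may hold less often.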